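Seeing `Cl[C:7]#[N+:6][N-:9]c1ccccc1.CCOC[C:4]#[CH:5]>>CCOC[c:4]1[n:9](-c2ccccc2)[n:6][c:7](Cl)[cH:5]1`, the forecaster thought at once of the new ring that should close between the two molecules. The step drawn here, read from left to right, is a 1,3-dipolar cycloaddition of a nitrile imine to an alkyne. Partner A is `Cl[C:7]#[N+:6][N-:9]c1ccccc1`, which bears N6, C7 and N9, and partner B is `[CH:5]#[C:4]COCC`, which bears C4 and C5.

Read the drawing from end to end. In partner A the chain runs from C7, which carries the chlorine, through N6 to N9, which carries the phenyl ring. In partner B the triple bond joins C4, which carries the ethoxymethyl group, to C5, which carries a hydrogen. Two bonds form, C7-C5 and N9-C4. The product ring holds five atoms: C4, N9, N6, C7 and C5. C7 keeps its chlorine, N9 keeps its phenyl ring, and the ether chain stays on C4.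

The forecaster reasoned that closing this ring should release a great deal of energy. It expected long forming bonds and an alkyne still close to its starting shape. The forecaster concluded that the transition state should be early. The forecaster judged C7 to be the electrophilic end of the dipole, made so by the chlorine. It expected C5 to be the more nucleophilic end of the alkyne. The forecaster thought that this carbon-carbon pair should make the stronger orbital contact. It expected C7-C5 to be noticeably shorter than N9-C4 at the transition state. For the height of the step, the forecaster argued that the electronic side should be easy. It reasoned that bringing two molecules together should carry a large entropic penalty at room temperature, and that this penalty should lift the free-energy barrier. The forecaster thought that the chlorine should lower the acceptor orbital of the dipole and shave a little off that barrier.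

Now to the computed structures. The saddle point carries a single imaginary frequency of 239i cm-1.

On the carbon side, the optimised structure has a C7-C5 distance of 2.34 Å at the transition state. The forecast of 2.20 Å for C7-C5 was 0.14 Å too short, which counts as a hit. For scale, the path ends with a C7-C5 distance of 1.42 Å at the product end of the path.

Across the nitrogen side, the same structure shows an N9-C4 distance of 2.63 Å at the transition state. The forecast of 2.45 Å for N9-C4 was 0.18 Å too short. The matching figure for the finished ring is an N9-C4 distance of 1.38 Å at the product end of the path.

How far have the bonds come at this point? By bond order is meant the Wiberg bond order in the IAO basis, by charge the IAO charge, at B3LYP-D3(BJ)/def2-SVP. The two new bonds stand at a C7-C5 bond order of 0.20 at the transition state and an N9-C4 bond order of 0.12. The bonds already present in the partners carry a C5-C4 bond order of 2.67, a C7-N6 bond order of 2.01 and an N6-N9 bond order of 1.43. C7-C5 has made 14% of its change in bond order, and N9-C4 has made 9% of its change in bond order. On average the two forming bonds stand at 12% of their change in bond order. The blind forecast that the transition state would be early holds: this is an early transition state.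

On the sequence of events, along the path the bonds change in one stage, and along the path C7-C5 changes before N9-C4. In the motion across the saddle, of the stretching of the two forming bonds in the imaginary mode, C7-C5 makes up 75%.

What does reaching this shape cost? Unless something else is named, an energy here is a free energy (low modes after Grimme, 1 M) at ωB97M-V/def2-TZVP on geometries from B3LYP-D3(BJ)/def2-SVP in the gas phase and a barrier is counted from the separated molecules. Partner A needs 6.4 kcal/mol of electronic energy to distort partner A into its transition-state shape at B3LYP-D3(BJ)/def2-SVP in the gas phase. Partner B needs 3.9 kcal/mol of electronic energy to distort partner B into its transition-state shape at B3LYP-D3(BJ)/def2-SVP in the gas phase. Against these stands an electronic interaction energy of -10.1 kcal/mol between the two distorted partners at the transition state at B3LYP-D3(BJ)/def2-SVP in the gas phase.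

The orbitals of the separate partners come next. Partner A has the HOMO of partner A at -6.1 eV at B3LYP-D3(BJ)/def2-SVP and the LUMO of partner A at -2.4 eV at B3LYP-D3(BJ)/def2-SVP. Partner B has the HOMO of partner B at -7.2 eV at B3LYP-D3(BJ)/def2-SVP and the LUMO of partner B at 0.6 eV at B3LYP-D3(BJ)/def2-SVP. The gap from the HOMO of partner A to the LUMO of partner B at B3LYP-D3(BJ)/def2-SVP, 6.7 eV, is larger than the gap from the HOMO of partner B to the LUMO of partner A at B3LYP-D3(BJ)/def2-SVP, 4.8 eV.

Over the whole step, the calculation gives a reaction energy of -99.9 kcal/mol between the separate, relaxed molecules of the two sides, in free energy (low modes after Grimme, 1 M) at ωB97M-V/def2-TZVP//B3LYP-D3(BJ)/def2-SVP in the gas phase.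

That leaves the height of the step, the figure a chemist planning this reaction looks for. The step has a barrier that comes to 16.3 kcal/mol above the separated molecules, in free energy (low modes after Grimme, 1 M) at ωB97M-V/def2-TZVP//B3LYP-D3(BJ)/def2-SVP in the gas phase. The blind forecast of 22.0 kcal/mol for the barrier in free energy (low modes after Grimme, 1 M) above the separated molecules at ωB97M-V/def2-TZVP//B3LYP-D3(BJ)/def2-SVP in the gas phase was 5.7 kcal/mol too high.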